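`C[CH:9]([CH3:6])[Se@@:3](c1ccc(C(F)(F)F)cc1)=[O:1]>>C[CH:9]=[CH2:6].FC(F)(F)c1ccc([Se:3][OH:1])cc1`

`C[CH:9]([CH3:6])[Se@@:3](c1ccc(F)cc1)=[O:1]>>C[CH:9]=[CH2:6].Fc1ccc([Se:3][OH:1])cc1`

One class holds both reactions shown: taken from left to right as drawn, either one is a selenoxide syn elimination.

The trifluoromethyl member and the fluoro member have the same reacting atoms under the same labels: selenium Se3, oxygen O1, hydrogen H6 and the carbons C6 and C9. On the left-hand side of each stands a single molecule, a selenoxide. Its Se3 carries O1, an aryl ring and an isopropyl group bonded through the central carbon C9; C6 is a methyl carbon of that group, and H6 is one of its hydrogens. On the right-hand side of each stand two molecules. One is propene, built from C9, C6 and the other methyl carbon. The other is an aryl compound in which Se3 carries O1 and O1 carries the former H6.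

The right-hand side has one bond that the left-hand side has not: H6-O1 forms. Two bonds of the left-hand side are gone: H6-C6 breaks and C9-Se3 breaks. C6-C9 rises to a double bond, and Se3-O1 drops to a single bond.

The one group that is changed stands on the aryl ring: a trifluoromethyl group in the trifluoromethyl member, a fluorine atom in the fluoro member. On the left-hand side it sits para to the ring carbon bonded to Se3, so it stands neither on an atom whose bonds change nor next to one, but further off. On the right-hand side it holds the same ring position in the selenium product, and propene carries none of it.

Neither the kind of energy nor the level changes: each number is an electronic reaction energy at B3LYP-D3(BJ)/def2-SVP; reactants and products keep their gas-phase structures, and the solvent model is applied to these in a single-point calculation; lower means more negative or less positive, and a lower member is named only where the two differ by more than 1.0 kcal/mol; a reaction energy is, for both members, the difference between the separate, relaxed molecules of the two sides, left-hand side subtracted from right-hand side. The reaction energies in the gas phase are 3.8 kcal/mol (the trifluoromethyl member) and 5.1 kcal/mol (the fluoro member); the two differ by 1.3 kcal/mol, with the trifluoromethyl member the lower. In a conductor-like polarizable continuum model of toluene the reaction energy of the trifluoromethyl member is 4.2 kcal/mol and that of the fluoro member 5.7 kcal/mol, so that the trifluoromethyl member lies 1.5 kcal/mol lower. On paper, the fluoro member's reaction forwards and the trifluoromethyl member's backwards add up to an exchange, whose energy is the fluoro member's reaction energy less the trifluoromethyl member's. The shifts from the gas phase to the conductor-like model of toluene are +0.4 kcal/mol (the trifluoromethyl member) and +0.6 kcal/mol (the fluoro member); the difference between the two changes by 0.2 kcal/mol, from +1.3 kcal/mol to +1.5 kcal/mol. Within the class (56 counted pairs from 61 reactions), by size, reaction energies shift by 0.4 kcal/mol in the median and differences change by 0.5 kcal/mol; eight in ten differences change by no more than 0.9 kcal/mol; for the 41 pairs that can be ranked in the gas phase, the ranking in the conductor-like model of toluene is the same in 39, reversed in none and too close to call in 2; this pair was itself counted. If the pair is a new one of this class, the difference in the gas phase serves as the estimate in the conductor-like model of toluene, to within 0.9 kcal/mol eight times out of ten; in 39 of the 41 ranked pairs the lower member stays the same; in this class one reaction energy alone shifts no more than a difference changes: 0.4 kcal/mol against 0.5 kcal/mol in the median; what is measured is the change of medium, not the error of the continuum model. In this pair the difference changes by 0.2 kcal/mol, within the rule's 0.9 kcal/mol; the ranking is the same both times: the trifluoromethyl member lies lower in the gas phase and in the conductor-like model of toluene.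

How often such an estimate holds was counted on some computed cases of the class; for further cases it may hold less often.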